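`C/[N:9]=[N+:3](\C)[N-:8]c1ccc(F)cc1.Cl[C:2]#[CH:7]>>C[N:9]1[N:3](C)[N:8](c2ccc(F)cc2)[C:2](Cl)=[CH:7]1`

`C/[N:9]=[N+:3](\C)[N-:8]c1c(F)c(F)c(F)c(F)c1F.Cl[C:2]#[CH:7]>>C[N:9]1[N:3](C)[N:8](c2c(F)c(F)c(F)c(F)c2F)[C:2](Cl)=[CH:7]1`

One class holds both reactions shown: taken from left to right as drawn, either one is a 1,3-dipolar cycloaddition of an azimine to an alkyne.

The 4-fluorophenyl member and the pentafluorophenyl member share one alkyne and one chain of three nitrogen atoms. On the left-hand side of each stand two molecules. One is the alkyne, with chlorine on C2, hydrogen on C7 and a triple bond C2-C7. The other is the azimine, an open chain N9-N3-N8 with a methyl group on N9, a methyl group on N3, a double bond N9-N3, a formal positive charge on N3 and a formal negative charge on N8. On the right-hand side of each stands one molecule, a five-membered ring of N9, N3, N8, C2 and C7, with no formal charges. Two bonds form in both reactions: N9-C7 and N8-C2. N9-N3 drops to a single bond, and C7-C2 drops to a double bond. No atom leaves either molecule, so no bond is gone outright.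

The one group that is changed is the aryl group on N8. In the 4-fluorophenyl member it is a benzene ring with one fluorine, on the carbon opposite the one bonded to N8. In the pentafluorophenyl member it is a benzene ring with fluorine on all five carbons other than the one bonded to N8. On both sides of either reaction this group sits directly on N8, an atom whose bonds change: at the negatively charged end of the chain on the left, and on the ring atom bonded to C2 on the right. Its fluorine atoms are bonded to no atom whose bonds change.

A difference of 1.0 kcal/mol or less is too close to call; above that, the lower reaction energy is the more negative or less positive one; the four reaction energies are electronic energies, computed at B3LYP-D3(BJ)/def2-SVP; the structures of reactants and products were optimised once, in the gas phase, and both media use them; for both members the reaction energy is taken between the separate, relaxed molecules of the two sides, right-hand side less left-hand side. Taken in the gas phase, the reaction energy is -58.8 kcal/mol in the 4-fluorophenyl member's case and -59.0 kcal/mol in the pentafluorophenyl member's: too close to call, the difference being 0.2 kcal/mol. The 4-fluorophenyl member has a reaction energy of -54.8 kcal/mol in a conductor-like polarizable continuum model of acetonitrile, the pentafluorophenyl member one of -53.2 kcal/mol; the two differ by 1.6 kcal/mol, with the 4-fluorophenyl member the lower. Run the pentafluorophenyl member's reaction forwards and the 4-fluorophenyl member's backwards, on paper: the energy of that exchange is the pentafluorophenyl member's reaction energy less the 4-fluorophenyl member's. The step from the gas phase to the conductor-like model of acetonitrile changes the reaction energy of the 4-fluorophenyl member by +4.0 kcal/mol and that of the pentafluorophenyl member by +5.8 kcal/mol; that takes the difference from -0.2 kcal/mol to +1.6 kcal/mol: a change of 1.8 kcal/mol. In this class, where 570 pairs of 377 reactions are counted, the median sizes are 6.7 kcal/mol for the shift of a reaction energy and 1.4 kcal/mol for the change of a difference; in eight pairs out of ten the change stays at 3.1 kcal/mol or less; of 447 pairs with a lower member in the gas phase, that member is still the lower in the conductor-like model of acetonitrile in 399, the other one in 4, and the call is too close in 44; this pair was itself counted. For one more pair from the class, the difference in the conductor-like model of acetonitrile can be put equal to the one in the gas phase, a rule that is off by 3.1 kcal/mol or less eight times out of ten; the ranking is kept in 399 of 447 ranked pairs; one reaction energy alone shifts by 6.7 kcal/mol in the median, at least double the 1.4 kcal/mol of a difference; agreement between the two settings is counted; the accuracy of the continuum model is a separate matter. This pair's own difference changes by 1.8 kcal/mol between the two settings, within the rule's 3.1 kcal/mol; no ranking can be given in the gas phase; in the conductor-like model of acetonitrile the 4-fluorophenyl member is the lower.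

How often such an estimate holds was counted on some computed cases of the class; for further cases it may hold less often.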